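`F[C:1]([CH:9]=[CH2:2])=[CH2:4].C[N:6]=[O:5]`

Notes for later. Ring where the bonds change: C4, C1, C9 and C2 from one molecule, N6 and O5 from the other, in the step drawn as `F[C:1]([CH:9]=[CH2:2])=[CH2:4].C[N:6]=[O:5]>>C[N:6]1[CH2:4][C:1](F)=[CH:9][CH2:2][O:5]1`.

The step drawn here, read from left to right, is a hetero-Diels-Alder reaction of a diene with a heterodienophile.

On the left, the diene `[CH2:2]=[CH:9][C:1](=[CH2:4])F` is a chain of four carbons, with C4-C1 and C9-C2 as its double bonds as drawn and fluorine on the inner carbon C1. The heterodienophile `C[N:6]=[O:5]` is nitrosomethane, with a methyl group on N6 and a double bond N6-O5. On the right stands one molecule, `C[N:6]1[CH2:4][C:1](F)=[CH:9][CH2:2][O:5]1`, a six-membered ring in which N6 and O5 are neighbours. Two bonds are new: C4-N6 forms at the methylene end attached to the fluorine-bearing C1, and C2-O5 forms at the methylene end attached to C9, which carries one hydrogen. N6-O5 drops to a single bond. C4-C1 and C9-C2 each drop to a single bond, and C1-C9 rises to a double bond.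

The two reaction energies told here are taken between the separate, relaxed molecules of the two sides, as the product side's energy less the reactant side's; the level is B3LYP-D3(BJ)/def2-SVP in the gas phase, for geometries and harmonic frequencies too; in this class two molecules become one; free energies are for ideal gases at 298.15 K, each species at 1 atm. This step's reaction energy is -35.1 kcal/mol in electronic energy and -16.0 kcal/mol in free energy: a correction of +19.1 kcal/mol. +15.1 kcal/mol is the entropy term by itself: two freely moving molecules have become one, which trades translation and rotation for vibration; zero-point energy and thermal enthalpy make up the other +4.0 kcal/mol of the correction. Over all 22,021 computed steps in which two molecules become one, whatever their class, none larger than 28 non-hydrogen atoms, the corrections centre on a median of +18.1 kcal/mol, with four in five between +16.1 kcal/mol and +19.7 kcal/mol; a step of an unknown class can go by this: add 18.1 kcal/mol to its electronic reaction energy, give or take 2.0 kcal/mol. That margin comes from the classes counted, most of them cycloadditions, and does not hold for every class: many steps that join two molecules add only about 15 kcal/mol. Set apart as this class, 648 counted steps show a median correction of +18.7 kcal/mol, with +17.1 kcal/mol to +19.4 kcal/mol for four in five; this step's own correction lies inside that range. On a further step of the class the estimate of the reaction energy in free energy is its electronic reaction energy plus 18.7 kcal/mol, give or take 1.6 kcal/mol, that range's farthest reach from its median; both margins are on the correction between the two kinds of energy, neither on the level's own error. This step by the coarser rule: -17.0 kcal/mol, against -16.0 kcal/mol from the calculation, a gap of 1.0 kcal/mol, inside that rule's margin of 2.0 kcal/mol. The class's rule on this step: -35.1 kcal/mol plus 18.7 kcal/mol gives -16.4 kcal/mol, 0.4 kcal/mol from the computed -16.0 kcal/mol, inside the class's margin of 1.6 kcal/mol; on this step the class's rule is the closer of the two.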